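The bonds to be made and broken in this step are read from the labels of the reaction as drawn: `C/[N:1]=[N+:8](\C)[N-:5]C(=O)C(F)(F)F.C[C:2](CC#N)=[CH2:6]>>C[N:1]1[N:8](C)[N:5](C(=O)C(F)(F)F)[C@:2](C)(CC#N)[CH2:6]1`. The step drawn here, read from left to right, is a 1,3-dipolar cycloaddition of an azimine to an alkene.

N1-C6 forms between one end nitrogen of the azimine and the methylene end of the alkene. N5-C2 forms between the other end nitrogen and the substituted alkene carbon. These are the two new bonds, and no drawn bond breaks. N1-N8 drops to a single bond from the double bond of the azimine, and C6-C2 drops to a single bond from the double bond of the alkene.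

The azimine `C/[N:1]=[N+:8](\C)[N-:5]C(=O)C(F)(F)F` is an open chain of three nitrogens, N1, N8 and N5. N1 carries a methyl group and is double-bonded to N8. The middle nitrogen, N8, carries a second methyl group and a formal positive charge. N5 carries the formal negative charge and a trifluoroacetyl group, attached through its carbonyl carbon. N8 and N5 are joined by a single bond on both sides of the reaction. The alkene `[CH2:6]=[C:2](C)CC#N` has two hydrogens on C6, and C2 carries a methyl group and a cyanomethyl group.

The product `C[N:1]1[CH2:6][C@@:2](C)(CC#N)[N:5](C(=O)C(F)(F)F)[N:8]1C` is a neutral five-membered ring of three nitrogens and two carbons. C2 is now a quaternary stereocentre, and the formal charges of N8 and N5 are gone.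

Geometries from B3LYP-D3(BJ)/def2-SVP; on them electronic energies in the gas phase, barriers from the separated molecules. This step's numbers are for its endo transition state. Between M06-2X/def2-TZVP and ωB97M-V/def2-TZVP this step's barrier moves by -1.2 kcal/mol: from 17.1 kcal/mol to 15.9 kcal/mol. For that change the class's median is -0.6 kcal/mol over 154 steps computed alike; eight of ten lie between -1.4 kcal/mol and +0.2 kcal/mol; this step lies inside that span. A next step of this class computed alike: its barrier at M06-2X/def2-TZVP plus the class's median, give or take 0.8 kcal/mol, is what to expect at ωB97M-V/def2-TZVP: it held in eight of ten or more of these steps. Held against this step: the sum, 16.5 kcal/mol, lies 0.6 kcal/mol from the barrier at ωB97M-V/def2-TZVP, 15.9 kcal/mol: inside the allowance.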